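If `CCC1=CC=CC1` meets `C#CC#N`, which way round can the two molecules join, and what does each way look like at its transition state?

Let us start with what both ways share, and read it off the structures. In `CC[C:2]1=[CH:5][CH:4]=[CH:3]C1` a five-membered ring carries the ethyl group on C2. The ring holds two double bonds, C2-C5 and C4-C3, with the single bond C5-C4 between them. The ring's methylene carbon links C2 and C3 and takes part in none of the changes. So C2 and C3 are the two ends of the diene, and these are the atoms that take up new bonds. The partner, `N#C[C:7]#[CH:9]`, has a triple bond between C7 and C9; C7 carries the cyano group and C9 carries a hydrogen. Whichever way the two molecules meet, each end of the diene takes a bond to one carbon of the triple bond. In both products C5-C4 rises to a double bond, C2-C5 and C4-C3 drop to single bonds, and C9-C7 ends up as a double bond. On both paths the reacting atoms form a ring of six atoms at the transition state.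

Now the fork, which is purely a matter of pairing. On path 1, C2-C9 and C3-C7 form, as in `CC[C:2]1=[CH:5][CH:4]=[CH:3]C1.N#C[C:7]#[CH:9]>>CC[C@@:2]12C[C@@H:3]([CH:4]=[CH:5]1)[C:7](C#N)=[CH:9]2`, and the product is `CC[C@:2]12[CH:5]=[CH:4][C@H:3](C1)[C:7](C#N)=[CH:9]2`. On path 2, C2-C7 and C3-C9 form, as in `CC[C:2]1=[CH:5][CH:4]=[CH:3]C1.N#C[C:7]#[CH:9]>>CC[C@:2]12C[C@H:3]([CH:4]=[CH:5]1)[CH:9]=[C:7]2C#N`, and the product is `CC[C@:2]12[CH:5]=[CH:4][C@H:3]([CH:9]=[C:7]1C#N)C2`. Look at where the cyano group lands: on path 2 its carbon C7 is bonded to C2, the ring atom with the ethyl group, and on path 1 it is bonded to C3.

That leaves three things to ask. How far has each new bond come at each transition state? How high is each barrier? And in what way do the two transition states differ? We need one convention for the first question: bond orders are Wiberg bond orders in the IAO basis, at B3LYP-D3(BJ)/def2-SVP.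

Follow path 1 up to its saddle point, where the optimised structure has lengths of 2.10 Å for C2-C9 and 2.44 Å for C3-C7 at the transition state of path 1. In this structure, the two forming bonds have made 31% of their change in bond order on average.

Now do the same for path 2, whose saddle point shows lengths of 2.89 Å for C2-C7 and 1.96 Å for C3-C9 at the transition state of path 2. Here, the two forming bonds have made 30% of their change in bond order on average.

Next come the heights of the two paths. What follows is electronic energy at ωB97M-V/def2-TZVP on geometries from B3LYP-D3(BJ)/def2-SVP in the gas phase wherever nothing else is named, with each barrier counted from the separated molecules. Placing the two paths side by side in the calculation, the barrier in electronic energy above the separated molecules at ωB97M-V/def2-TZVP//B3LYP-D3(BJ)/def2-SVP in the gas phase on path 1, 15.4 kcal/mol, and that on path 2, 16.0 kcal/mol, are about the same. To put the gap plainly, the barrier in electronic energy above the separated molecules at ωB97M-V/def2-TZVP//B3LYP-D3(BJ)/def2-SVP in the gas phase of path 2 and that of path 1 lie 0.6 kcal/mol apart, which counts as about the same. For the verdict, path 1 and path 2 lie too close to name a winner. As for the two products, the reaction energy in electronic energy between the separate, relaxed molecules of the two sides at ωB97M-V/def2-TZVP//B3LYP-D3(BJ)/def2-SVP in the gas phase on path 1, -40.1 kcal/mol, and that on path 2, -40.9 kcal/mol, are about the same.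

So what does set the two transition states apart? Begin with the overall progress of bond making: the mean share of their change in bond order that the two forming bonds have made at the transition state of path 1, 31%, and that at the transition state of path 2, 30%, are about the same. How evenly do the two new bonds share that progress? Here, the synchronicity at the transition state of path 2, 0.44, is smaller than that at the transition state of path 1, 0.75. Which bond has come further on each path? C2-C9 is further along than C3-C7 at the transition state of path 1, and at the transition state of path 2, C3-C9 is further along than C2-C7. The distances say it in ångström: C3-C7 at the transition state of path 1, 2.44 Å, is longer than C2-C9, 2.10 Å. On the other path, C2-C7 at the transition state of path 2, 2.89 Å, is longer than C3-C9, 1.96 Å. Where do the saddle points stand along their paths? The transition state is early in both paths.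

One comparison remains for you to weigh against the barriers above: the barrier in electronic energy above the separated molecules at B3LYP-D3(BJ)/def2-SVP in the gas phase on path 2, 7.4 kcal/mol, is lower than that on path 1, 10.1 kcal/mol.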